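A: Start from the drawing, `C=[C:9](C)[C@@H:1](N)[C:3](=O)[NH2:8]`. C1 is a stereocentre that carries an amino group, one hydrogen, the isopropenyl carbon C9 and the amide carbon C3. C9 bears a methyl group and a terminal methylene end. C3 carries the carbonyl oxygen and the amide nitrogen N8.

B: And the products?

A: `N[CH:1]=[C:3]=O` and `C=[C:9](C)[NH2:8]`. In one fragment C1 and C3 stay joined and keep the amino group and the oxygen. In the other fragment N8 sits on C9, next to the methyl group and the methylene end.

B: So the amide nitrogen changes its carbon. Name the bonds.

A: C9-N8 forms. C1-C9 breaks, and C3-N8 breaks. C1-C3 rises to a double bond, as the drawn product shows.

B: C1, C3, N8 and C9, then. What ring do they make at the saddle point?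

A: A ring of four atoms: these very four, each bonded or bonding to two of the others.

B: Then my questions. Where on the path does the transition state lie? How high is it? And of the two bonds that break, which goes before the other?

A: Two conventions ahead of any number. For the bonds, bond orders are Wiberg bond orders in the IAO basis and charges are IAO charges. For the energies, barriers are counted from the minimum at the reactant end of the path; unless something else is named they are given in electronic energy, in the gas phase, at B3LYP-D3(BJ)/def2-SVP.

B: Good. Walk in from the reactant end. I want to see how close N8 stands to C9, and what C1-C9 and C3-N8 look like at that place.

A: In the calculation, at 25% of the stretch of the path in which the bonds change the electronic energy at B3LYP-D3(BJ)/def2-SVP in the gas phase is 80.9 kcal/mol above the minimum at the reactant end of the path, with C9-N8 at 1.95 Å (bond order 0.24), C1-C9 at 1.96 Å (0.66), C3-N8 at 1.46 Å (0.95).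

B: Now the top. Where is it?

A: The computed path says that the transition state lies at 35% of the stretch of the path in which the bonds change.

B: And its height?

A: The climb comes out as a barrier in electronic energy above the minimum at the reactant end of the path at B3LYP-D3(BJ)/def2-SVP in the gas phase that comes to 91.7 kcal/mol. On the same geometries, a second level yields a barrier in electronic energy above the minimum at the reactant end of the path at ωB97M-V/def2-TZVP//B3LYP-D3(BJ)/def2-SVP in the gas phase that comes to 95.5 kcal/mol.

B: Is there a resting place anywhere on the way, or is this a single passage?

A: On that, the path runs in one stage.

B: Then past the top. The amine fragment has to let go of C3 at some place. Show me a point toward the product end, with the same three bonds.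

A: Look at N8 between its two carbons there: at 75% of the stretch of the path in which the bonds change the electronic energy at B3LYP-D3(BJ)/def2-SVP in the gas phase is 61.2 kcal/mol above the minimum at the reactant end of the path, with C9-N8 at 1.44 Å (bond order 1.02), C1-C9 at 2.67 Å (0.02), C3-N8 at 1.83 Å (0.46).

B: That leaves my last question, on the two bonds that break. What is their sequence?

A: As for the sequence, along the path C1-C9 changes before C3-N8.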